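All four paths begin from the same two molecules, the diene `FC(F)(F)[C:8]([CH:4]=[CH2:3])=[CH2:1]` and the dienophile `CC(=O)OC[CH:5]=[O:9]`. What is certain before anything is computed? The diene carries the trifluoromethyl group on C8, and the dienophile carries the acetoxymethyl group on C5. Two bonds form on every path, each joining a diene end to a dienophile atom, and the reacting atoms form a ring of six atoms at the transition state. C3-C4 drops to a single bond, C8-C1 drops to a single bond, C5-O9 drops to a single bond, and C4-C8 rises to a double bond.

What, then, can differ? One thing is which diene end meets which dienophile atom. The exo para path is drawn as `FC(F)(F)[C:8]([CH:4]=[CH2:3])=[CH2:1].CC(=O)OC[CH:5]=[O:9]>>CC(=O)OC[C@H:5]1[CH2:3][CH:4]=[C:8](C(F)(F)F)[CH2:1][O:9]1`, where C3-C5 forms and C1-O9 forms, and the endo para path is drawn alike. The endo meta path is drawn as `FC(F)(F)[C:8]([CH:4]=[CH2:3])=[CH2:1].CC(=O)OC[CH:5]=[O:9]>>CC(=O)OC[C@H:5]1[CH2:1][C:8](C(F)(F)F)=[CH:4][CH2:3][O:9]1`, where C1-C5 forms and C3-O9 forms. The exo meta path makes these same two bonds and ends in `CC(=O)OC[C@@H]1CC(C(F)(F)F)=CCO1`. The two meta products are drawn as mirror images, but the hand drawn is arbitrary, as each path gives both enantiomers. Each way of pairing the atoms thus comes in an endo and an exo form.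

Three things stay open. How far have the forming bonds come at each transition state? How high is each barrier? And does the barrier go with the reaction energy?

Progress needs a measure: by bond order is meant the Wiberg bond order in the IAO basis, at B3LYP-D3(BJ)/def2-SVP. Take the exo para path. C3-C5 stands at 47% of its change in bond order at the transition state of the exo para path, and C1-O9 stands at 39% of its change in bond order. As a pair, the two forming bonds have made 43% of their change in bond order on average.

Now the endo meta path, with its other pairing of atoms. C1-C5 stands at 46% of its change in bond order at the transition state of the endo meta path, and C3-O9 stands at 38% of its change in bond order. As a pair, the two forming bonds have made 42% of their change in bond order on average.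

The exo meta path comes next. C1-C5 stands at 43% of its change in bond order at the transition state of the exo meta path, and C3-O9 stands at 36% of its change in bond order. As a pair, the two forming bonds have made 40% of their change in bond order on average.

That leaves the endo para path. C3-C5 stands at 44% of its change in bond order at the transition state of the endo para path, and C1-O9 stands at 39% of its change in bond order. As a pair, the two forming bonds have made 41% of their change in bond order on average.

Progress is one question and height is another. The height of each transition state comes next, and here the level is ωB97M-V/def2-TZVP//B3LYP-D3(BJ)/def2-SVP in the gas phase, energies are told in electronic energy and a barrier is measured from the separated molecules, save where something else is named. How do the four paths stand? In rising order of the barrier in electronic energy above the separated molecules at ωB97M-V/def2-TZVP//B3LYP-D3(BJ)/def2-SVP in the gas phase: the endo para path, 21.9 kcal/mol; the endo meta path, 23.0 kcal/mol, and the exo para path, 23.4 kcal/mol, about the same; the exo meta path, 24.9 kcal/mol. The series as a whole shows a range of 3.0 kcal/mol between the lowest and the highest value of the barrier in electronic energy above the separated molecules at ωB97M-V/def2-TZVP//B3LYP-D3(BJ)/def2-SVP in the gas phase in the series.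

Two paths call for a direct comparison. The endo para path is favoured over the endo meta path, of the paths computed, and the barrier in electronic energy above the separated molecules at ωB97M-V/def2-TZVP//B3LYP-D3(BJ)/def2-SVP in the gas phase of the endo meta path lies 1.1 kcal/mol above that of the endo para path. The two exo paths have their gaps from the endo para path as well: the barrier in electronic energy above the separated molecules at ωB97M-V/def2-TZVP//B3LYP-D3(BJ)/def2-SVP in the gas phase of the exo para path lies 1.5 kcal/mol above that of the endo para path, and the barrier in electronic energy above the separated molecules at ωB97M-V/def2-TZVP//B3LYP-D3(BJ)/def2-SVP in the gas phase of the exo meta path lies 3.0 kcal/mol above that of the endo para path.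

What sets the four transition states apart along the path? The transition state of the endo para path is central, and the transition state of the endo meta path is central. For the exo paths, the transition state of the exo para path is central, and the transition state of the exo meta path is early.

And how evenly do the new bonds form? The endo paths show a synchronicity of 0.94 at the transition state of the endo para path and a synchronicity of 0.90 at the transition state of the endo meta path. The exo paths show a synchronicity of 0.91 at the transition state of the exo para path and a synchronicity of 0.91 at the transition state of the exo meta path.

One check on the method remains, at the level of the geometry. That check gives a barrier of 15.6 kcal/mol in electronic energy above the separated molecules at B3LYP-D3(BJ)/def2-SVP in the gas phase on the endo para path. Its partner is a barrier of 16.2 kcal/mol in electronic energy above the separated molecules at B3LYP-D3(BJ)/def2-SVP in the gas phase on the endo meta path.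

Now the two sides of each reaction. In rising order of the reaction energy in electronic energy between the separate, relaxed molecules of the two sides at ωB97M-V/def2-TZVP//B3LYP-D3(BJ)/def2-SVP in the gas phase: the endo meta path, -31.6 kcal/mol, and the exo meta path, -31.6 kcal/mol, about the same; the endo para path, -30.1 kcal/mol, and the exo para path, -30.1 kcal/mol, about the same.

Does the reaction energy go along with the barrier here?

Among the four paths, in every pair that differs in both, the lower barrier in electronic energy above the separated molecules at ωB97M-V/def2-TZVP//B3LYP-D3(BJ)/def2-SVP in the gas phase goes with the higher reaction energy between the separate, relaxed molecules of the two sides; in two further pairs the barrier differs though the reaction energy does not.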